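Which bonds have to be made and broken in `CC(=O)[N-:2][N+:4](C)=[CH2:7].C[C:3](C)=[CH2:8]>>CC(=O)[N:2]1[N:4](C)[CH2:7][CH2:8][C:3]1(C)C`?

As drawn, from left to right, this step is a 1,3-dipolar cycloaddition of an azomethine imine to an alkene. Two bonds have to be made: C7-C8 joins the two methylene carbons, and N2-C3 joins the negatively charged nitrogen to the alkene carbon that bears two methyl groups. Two double bonds each give up a bond: C7-N4 drops to a single bond, and C8-C3 drops to a single bond. Now look at the first molecule, the azomethine imine. N2 carries the formal negative charge and an acetyl group, and it is bonded to N4. N4 carries the formal positive charge and a methyl group, beside its double bond to C7. The second molecule is isobutene, uncharged, with C3 and C8 as the two ends of its double bond. In the product both formal charges are gone, and the atoms N2, N4, C7, C8 and C3 make up a five-membered ring.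

The structures are the gas-phase ones throughout, and a solvent model is laid on them in single-point calculations; the level is B3LYP-D3(BJ)/def2-SVP throughout, and the kind of energy is electronic; a barrier is counted from the separated molecules. In the gas phase this step's barrier is 7.1 kcal/mol; in a conductor-like polarizable continuum model of acetonitrile it is 8.5 kcal/mol, a shift of +1.4 kcal/mol with the change of medium. In the class as counted, 221 steps, this change of medium moves the barrier by +3.0 kcal/mol in the median; +1.4 kcal/mol to +5.1 kcal/mol covers eight of ten steps; this step is one of the counted; it lies at the lower edge of that span. Where a further step of this class comes in, to get the barrier in the conductor-like model of acetonitrile, add 3.0 kcal/mol to the one in the gas phase; the margin on that is 2.1 kcal/mol, the span's greatest distance from the median; that margin is on the change of medium alone; with 2.1 kcal/mol of margin on 3.0 kcal/mol, eight cases of ten share the sign of the shift, while its size runs from +1.4 kcal/mol to +5.1 kcal/mol. This step's barrier by the rule is 7.1 kcal/mol plus 3.0 kcal/mol, which is 10.1 kcal/mol; computed in the conductor-like model of acetonitrile, the barrier is 8.5 kcal/mol, so that 1.6 kcal/mol lies between the two, inside the margin; without the 3.0 kcal/mol of the rule the gap is 1.4 kcal/mol, the smaller of the two: here the 3.0 kcal/mol takes the estimate further off.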